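`[CH:5]#[N+:7][S-:6].CO[C:3]#[CH:9]>>CO[c:3]1[s:6][n:7][cH:5][cH:9]1`

`C[C:5]#[N+:7][S-:6].CO[C:3]#[CH:9]>>CO[c:3]1[s:6][n:7][c:5](C)[cH:9]1`

Each of the two reactions drawn here, read from left to right, is a 1,3-dipolar cycloaddition of a nitrile sulfide to an alkyne.

The alkyne partner is the same in the hydrogen member and the methyl member: a terminal alkyne with a methoxy group on C3 and a hydrogen on C9. The other partner in each is a nitrile sulfide, a chain of C5, N7 and S6, with C5 triple-bonded to N7, a positive charge on N7 and a negative charge on S6. In both reactions two new bonds form, C5-C9 and S6-C3, and the ends of the chain close onto the two alkyne carbons. Nothing is drawn as broken: C5-N7 and C9-C3 start as triple bonds and end as ring bonds. The one change sits directly on C5, an atom that takes a new bond: it carries a hydrogen in the hydrogen member and a methyl group in the methyl member. Each product is an isothiazole, a five-membered ring of one sulfur, one nitrogen and three carbons. The ring runs C3, S6, N7, C5, C9, with the methoxy group on C3.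

No structure is optimised anew for either level: the geometries are those of B3LYP-D3(BJ)/def2-SVP; the zero of both barriers is the separated molecules; electronic energy and the gas phase apply to every barrier here; two barriers that lie 1.0 kcal/mol or less apart count as too close to call.

The hydrogen member comes to a barrier of 12.3 kcal/mol at B3LYP/def2-SVP, the methyl member to one of 13.4 kcal/mol; the gap is 1.1 kcal/mol, and the lower barrier is the hydrogen member's.

For the hydrogen member the barrier at B3LYP-D3(BJ)/def2-SVP is 7.7 kcal/mol, for the methyl member it is 7.9 kcal/mol: 0.2 kcal/mol apart, and so too close to call.

The hydrogen member's barrier moves by -4.6 kcal/mol from B3LYP/def2-SVP to B3LYP-D3(BJ)/def2-SVP, the methyl member's by -5.5 kcal/mol; the gap, the methyl member's barrier less the hydrogen member's, goes from +1.1 kcal/mol to +0.2 kcal/mol: a move of 0.9 kcal/mol.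

For the 312 pairs counted in this class, which 247 reactions make up, the sizes of the moves have these medians: 7.7 kcal/mol for a barrier, 0.3 kcal/mol for a gap; for eight of ten gaps the move is 0.8 kcal/mol or less; counted over the 111 pairs whose gap is called at B3LYP/def2-SVP: the same order at B3LYP-D3(BJ)/def2-SVP in 79, the other order in 5, too close to call in 27; this pair is one of those counted.

Turning to a further pair of the class, take the gap at B3LYP/def2-SVP as the estimate of the gap at B3LYP-D3(BJ)/def2-SVP, usually to within 0.8 kcal/mol; against a gap's 0.3 kcal/mol, a barrier's own median move is 7.7 kcal/mol: twice as much or more; none of these numbers says how accurate either level is.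

Worked on this pair: a move of 0.9 kcal/mol, beyond the allowance of 0.8 kcal/mol; and the order that is called at B3LYP/def2-SVP cannot be called at B3LYP-D3(BJ)/def2-SVP.

How often such an estimate holds was counted on some computed cases of the class; for further cases it may hold less often.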